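What sits at the reacting atoms? In `CCC(C)=[C:6]=[O:1]`, C6 is the central carbon of a ketene: it is doubly bonded to O1 and to a carbon that bears an ethyl group and a methyl group. In `C[C:9](F)=[C:3]=O`, C3 is the central carbon of the other ketene, doubly bonded to an unlabelled oxygen and to C9, and C9 bears a methyl group and a fluorine atom.

What do the two molecules give? The reaction as drawn is `CCC(C)=[C:6]=[O:1].C[C:9](F)=[C:3]=O>>CC/C(C)=[C:6]1\[O:1][C:3](=O)[C@:9]1(C)F`. The step drawn here, read from left to right, is a [2+2] cycloaddition of two ketenes to a 4-alkylidene beta-lactone (the diketene type).

Which bonds change, and between which atoms? C9-C6 forms, a new bond from the fluorine-bearing carbon of one ketene to the central carbon of the other. C3-O1 forms, a new bond from the central carbon of the fluorinated ketene to the oxygen of the other. C9-C3 drops to a single bond, and C6-O1 drops to a single bond.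

What is new in the product? Its ring has four atoms, C6, O1, C3 and C9, and O1 is the one oxygen in that ring. C3 now bears O1 and keeps its unlabelled oxygen as a carbonyl group, which makes the ring a lactone. C6 now bears C9 and O1, and its double bond to the carbon with the ethyl and methyl groups lies outside the ring. C9 now bears four different groups and is drawn as a stereocentre with one configuration.

Electronic energies in the gas phase, barriers from the separated molecules; both levels on geometries from B3LYP-D3(BJ)/def2-SVP. The barrier of this step: 13.6 kcal/mol at B3LYP-D3(BJ)/def2-SVP; 16.6 kcal/mol at ωB97M-V/def2-TZVP; the move, +3.0 kcal/mol. Over 266 steps of the class, computed alike, that change has a median of +2.4 kcal/mol; its middle eight tenths run from +0.7 kcal/mol to +3.4 kcal/mol: this step lies inside that span. Add the class's median to a barrier at B3LYP-D3(BJ)/def2-SVP: in eight of ten or more of these steps the sum lay within 1.7 kcal/mol of the barrier at ωB97M-V/def2-TZVP; on a next step of the class allow for as much. Tried on this step: 16.0 kcal/mol expected, 16.6 kcal/mol found at ωB97M-V/def2-TZVP: off by 0.6 kcal/mol, inside the allowance.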